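In `CO[CH:3](OC)[C:8](=[O:4])[N-:2][N+:5](C)(C)C>>CO[CH:3](OC)[N:2]=[C:8]=[O:4].C[N:5](C)C`, C3 carries one hydrogen and two methoxy groups, and N5 carries three methyl groups. The step drawn here, read from left to right, is a Curtius-type rearrangement of an N-acyl aminimide, the carbon group passing from the acyl carbon to nitrogen as the tertiary amine leaves. The reactant, `CO[CH:3](OC)[C:8](=[O:4])[N-:2][N+:5](C)(C)C`, is neutral overall and holds two formal charges on bonded atoms: N2 is negative and N5 is positive. The other neighbour of N2 is the carbonyl carbon C8, which holds O4 by a double bond and is joined on its remaining side to C3. The product side has two separate molecules. One is `CO[CH:3]([N:2]=[C:8]=[O:4])OC`, an isocyanate: its dimethoxymethyl group is bonded to N2, and N2, C8 and O4 form a chain of two double bonds with C8 in the middle. The other is `C[N:5](C)C`, trimethylamine, with N5 as its neutral nitrogen. Neither N2 nor N5 carries a formal charge on the product side. The new bond is C3-N2. C3-C8 breaks, and N2-N5 breaks. C8-N2 rises to a double bond. The isocyanate carbon C8 has no carbon neighbour on the product side. The geometries come from B3LYP-D3(BJ)/def2-SVP and stay the same at both levels; reaction energies are differences between the separate, relaxed molecules of the two sides; the energies are electronic, in the gas phase. This step's reaction energy reads -33.9 kcal/mol at B3LYP/def2-SVP and -26.1 kcal/mol at B3LYP-D3(BJ)/def2-SVP, a shift of +7.8 kcal/mol. Among the 33 steps counted for this class, the median shift is +7.6 kcal/mol and eight of ten fall between +7.3 kcal/mol and +8.0 kcal/mol; this step, one of those counted, lies inside that span. Given a further step of the class, the estimate of the reaction energy at B3LYP-D3(BJ)/def2-SVP is the value at B3LYP/def2-SVP plus 7.6 kcal/mol; 0.4 kcal/mol is the margin, as far as that span reaches from the median; it is the shift's spread that the margin measures: how near either level comes to the true value is another matter. This step by the rule: -33.9 kcal/mol plus 7.6 kcal/mol comes to -26.3 kcal/mol; at B3LYP-D3(BJ)/def2-SVP the calculation gives -26.1 kcal/mol, a gap of 0.2 kcal/mol, inside the margin; without the median shift the two values lie 7.8 kcal/mol apart.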